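How high is the barrier of the step `Oc1c([CH:4]=[O:2])c(cc(C(C)C)c1O)COCc1ccccc1.[C@H]1(CCC[N:7]1/[CH:11]=[CH:5]\C)[C:10]([OH:8])=O>>[O-:8][C:10](=O)[C@@H]1CCC/[N+:7]1=[CH:11]/[C@H:5]([C@H:4]([OH:2])c1c(O)c(O)c(cc1COCc1ccccc1)C(C)C)C`, and how long are C4-C5 and O2-H8 at its transition state?

The forecaster pictured C5 of the enamine attacking C4 in a cyclic transition state, with the acid group delivering H8 from O8 to O2. It reasoned that a bare alkoxide on O2 next to an iminium ion would be very unfavourable. H8 should therefore sit closer to O2 than to O8 at the saddle point, at a distance short of a normal hydroxyl distance. For the new carbon-carbon bond, the forecaster expected a distance on the short side because the charge-separated product would need substantial bond formation before gaining any stabilization.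

The forecaster thought the charge separation would make the step costly in itself. It argued that the ring would donate into the carbonyl group and weaken C4 as a target. It also argued that the ortho hydroxyl group would polarize the carbonyl group and help O2 carry its growing charge. The forecaster judged that attraction between acid group and carbonyl group would offset much of that cost, and that the contact of two sizable partners would add to the offset. It concluded that the barrier would be small and positive.

The drawing shows an addition of a proline enamine to an aldehyde.

In the reactants, C4 is the formyl carbon of the substrate and carries O2 by a double bond. C5 and C11 share the double bond of the propanal proline enamine, and C11 is bonded to the ring nitrogen N7. The carboxylic acid group on that ring holds H8 on O8, and C10 is its carbon. Between the two sides, C4-C5 forms, O2-H8 forms and H8-O8 breaks. C4-O2 becomes single, C11-C5 drops to a single bond, and N7-C11 becomes double. The product carries a formal positive charge on N7 and a formal negative charge on O8.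

How high is the climb?

The origin of energies and coordinates is the neural network potential OrbMol v2. Gas-phase electronic energy is meant, measured from the separate molecules, except where stated. The calculation returns a 2.4 kcal/mol barrier. The blind forecast of 3.0 kcal/mol for the barrier proved 0.6 kcal/mol too high. The step as a whole comes with a -13.2 kcal/mol reaction energy, between the isolated, relaxed molecules of the two sides. The path was traced from a single initial conformer.

How long is the new carbon-carbon bond? The computed product has C4-C5 of length 1.57 Å in the path's last minimum, and the saddle point has a C4-C5 length of 2.02 Å in the transition structure. The forecast of 1.98 Å for C4-C5 was 0.04 Å too short.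

The bond orders are of Wiberg's kind, taken from GFN2-xTB. The saddle point shows a bond order of 0.39 for C4-C5 in the transition structure, with a bond order of 1.38 for C11-C5 and a bond order of 1.38 for N7-C11. Around the carbonyl and carboxyl carbons, the same structure has a bond order of 1.40 for C4-O2 and a bond order of 1.23 for O8-C10. For H8, the bonds to its two oxygens stand at a bond order of 0.72 for H8-O8 and a bond order of 0.13 for O2-H8.

What remains is the position of H8. The reactant has H8-O8 at 0.98 Å at the path's start, and the product has O2-H8 measuring 1.00 Å at the product end of the path. The optimised transition state has H8-O8 measuring 1.01 Å at the saddle point and O2-H8 at 1.55 Å at the saddle. The forecast of 1.20 Å for O2-H8 ended up 0.35 Å too short. The potential was built to copy ωB97M-V in def2-TZVPD. The energy of the saddle point was lowered by three tenths of a kcal/mol, a shift fitted to DFT on related steps.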